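At the reactant end of the path stand two molecules that share no bond, and a sceptic starts with nothing but the drawing: `[N-:4]=[N+:6]=[CH2:2].N[CH:9]=O>>N[C:9](=O)[CH2:2]/[N:6]=[N:4]\[H]`. What does it actually claim? On the left, C2 is a methylene carbon doubly bonded to N6, and N6 is doubly bonded to the terminal N4, which bears the negative formal charge while N6 bears the positive one. In the second molecule, C9 carries an amino group, a doubly bonded oxygen and H9. On the right, C2 is bonded to C9, the former H9 is bonded to N4, and the two nitrogens remain joined by a double bond. Check the bookkeeping atom by atom: two bonds form, C2-C9 and N4-H9; one breaks, C9-H9; and C2-N6 drops to a single bond. So H9 has to change partners, from C9 to N4, and C9 takes on C2 in its place. All of this is read from the drawing alone; what the change costs, and in what manner it runs, stays open.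

Any number needs its terms pinned down. Barriers are counted from the complex of the two partners; unless something else is named they are given in electronic energy, in the gas phase, at B3LYP-D3(BJ)/def2-SVP. Likewise, by bond order is meant the Wiberg bond order in the IAO basis, by charge the IAO charge.

The atoms to watch are C2, C9, H9 and N4. Where do they stand on the climb? At 27% of the stretch of the path in which the bonds change the electronic energy at B3LYP-D3(BJ)/def2-SVP in the gas phase is 33.3 kcal/mol above the complex of the two partners, with N4-H9 at 1.89 Å (bond order 0.08), C2-C9 at 2.16 Å (0.21), C9-H9 at 1.13 Å (0.83).

And where is the top of the climb? The transition state comes at 60% of the stretch of the path in which the bonds change. For that transition state the calculation has a barrier in electronic energy above the complex of the two partners at B3LYP-D3(BJ)/def2-SVP in the gas phase that comes to 43.7 kcal/mol. Beside it stands a barrier in electronic energy above the complex of the two partners at ωB97M-V/def2-TZVP//B3LYP-D3(BJ)/def2-SVP in the gas phase that comes to 44.6 kcal/mol.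

A height is one thing; the bonds at the saddle point are another. Toward which end of the path does that saddle point lean? Judged by how far the bond changes have come, the transition state is early. Which of the changing bonds has come further there, C2-C9 or the pair around H9? C2-C9 is further along than N4-H9 at the transition state, and C2-C9 is further along than C9-H9 at the transition state.

H9 deserves a closer look. Does it leave C9 and arrive at N4 in two separate moves, or as one motion? Along the path N4-H9 and C9-H9 change together. Could an intermediate hide somewhere along the way? The path runs in one stage.

How much of C9-H9 remains at the last point of the stretch? At 100% of the stretch of the path in which the bonds change the electronic energy at B3LYP-D3(BJ)/def2-SVP in the gas phase is 10.7 kcal/mol above the complex of the two partners, with N4-H9 at 1.06 Å (bond order 0.86), C2-C9 at 1.66 Å (0.87), C9-H9 at 1.96 Å (0.05). At 100% of that stretch the path is not yet at its end: the energy there lies 15.8 kcal/mol above the minimum at the product end of the path. The calculation gives a reaction energy in electronic energy between the minima at the two ends of the path at B3LYP-D3(BJ)/def2-SVP in the gas phase that comes to -5.1 kcal/mol.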